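Here is the case for today: `COC(=O)[CH:8]=[N+:7]=[N-:3].CC(C)[C:1]#[C:9]C>>COC(=O)[C@H:8]1[N:7]=[N:3][C:9](C)=[C:1]1C(C)C`. Seeing these two molecules, the forecaster thought that the three-atom unit running from C8 through N7 to N3 would add across the triple bond between C1 and C9 in a single event. The step drawn here, read from left to right, is a 1,3-dipolar cycloaddition of a diazo compound to an alkyne. Partner A is `COC(=O)[CH:8]=[N+:7]=[N-:3]`, which bears N3, N7 and C8, and partner B is `C[C:9]#[C:1]C(C)C`, which bears C1 and C9.

Now read the drawing with me. Where are the groups? In partner A, C8 carries one hydrogen and the ester group, and N7 and N3 complete the diazo unit. Partner B is an alkyne with an isopropyl group on C1 and a methyl group on C9. And what has to change? Two bonds form, C8-C1 and N3-C9. C8-N7 drops to a single bond, and the triple bond C1-C9 is left as a double bond. The product is a ring of five atoms, running C8, N7, N3, C9, C1 and back to C8, with the ester group still on C8. The formal charges on N7 and N3 are gone from the drawing of the product.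

What would somebody reason from here, with no computer at hand? The forecaster reasoned that the barrier would come from bending both partners, with the alkyne losing its linear geometry. It also expected an alkyne with two alkyl groups to be a sluggish partner. The forecaster judged that the isopropyl group on C1 would push the barrier up further. Would the two new bonds grow at the same pace? The forecaster reasoned that a carbon-to-carbon bond should run ahead of a nitrogen-to-carbon bond, because a terminal nitrogen would be a poorer bond former at the start. It concluded that C8-C1 would be the shorter of the two forming distances at the transition state. The forecaster guessed a figure for the barrier and a figure for each distance, and it pictured a central transition state.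

Now to the calculation. Start with the frontier orbitals: which pair stands closer in energy? The gap from the HOMO of partner A to the LUMO of partner B at B3LYP-D3(BJ)/def2-SVP, 8.0 eV, is larger than the gap from the HOMO of partner B to the LUMO of partner A at B3LYP-D3(BJ)/def2-SVP, 4.7 eV.

Next comes the geometry of the saddle point. The optimised structure has C8-C1 at 2.28 Å at the transition state. The forecast of 2.25 Å for C8-C1 was 0.03 Å too short, which counts as a hit. Turn to the second forming bond: the same structure has N3-C9 at 2.22 Å. The forecast of 2.50 Å for N3-C9 was 0.28 Å too long. The guess that C8-C1 would be the shorter of the two forming distances does not hold. And in the finished ring? The computed product has C8-C1 at 1.50 Å at the product end of the path and N3-C9 at 1.43 Å.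

How high is the climb to that saddle point, and what does the whole step release? Energies are given in electronic energy at ωB97M-V/def2-TZVP//B3LYP-D3(BJ)/def2-SVP in the gas phase and a barrier is counted from the separated molecules, unless something else is named. For the whole step the calculation arrives at a -48.7 kcal/mol reaction energy between the separate, relaxed molecules of the two sides, in electronic energy at ωB97M-V/def2-TZVP//B3LYP-D3(BJ)/def2-SVP in the gas phase. And the barrier? One set of structures, the saddle point and the minima on both sides as optimised at B3LYP-D3(BJ)/def2-SVP, gives a barrier in electronic energy above the separated molecules in the gas phase of 16.5 kcal/mol at B3LYP-D3(BJ)/def2-SVP, 14.9 kcal/mol at B3LYP-D3(BJ)/6-31G(d), 23.5 kcal/mol at M06-2X/def2-TZVP, 21.5 kcal/mol at ωB97X-D/6-311+G(d,p) and 21.0 kcal/mol at ωB97M-V/def2-TZVP. The blind forecast of 18.0 kcal/mol for the barrier in electronic energy above the separated molecules at ωB97M-V/def2-TZVP//B3LYP-D3(BJ)/def2-SVP in the gas phase was 3.0 kcal/mol too low.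

One question remains: how far have the bonds come at the saddle point? By bond order is meant the Wiberg bond order in the IAO basis, by charge the IAO charge, at B3LYP-D3(BJ)/def2-SVP. The bond order of C8-C1 at the transition state, 0.29, and that of N3-C9, 0.29, are about the same. Among the bonds of the two starting molecules, the computed structure has a C8-N7 bond order of 1.24 at the transition state, a C1-C9 bond order of 2.46 and an N7-N3 bond order of 2.29. Has charge moved between the partners? The calculation assigns a net charge of 0.01 e on partner A at the transition state and a net charge of -0.01 e on partner B at the transition state. At the diazo carbon you see C8 with a charge of -0.28 e at the reactant end of the path and then C8 with a charge of -0.18 e at the transition state. Back to the forming bonds: C8-C1 has covered 29% of the way to its product bond order, and N3-C9 has covered 27% of the way to its product bond order. The two forming bonds have made 28% of their change in bond order on average. The blind forecast that the transition state would be central does not hold: this is an early transition state.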